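Bonds to make and break, for `Fc1ccccc1[C:8]#[N+:6][S-:9].C[Se][CH:7]=[CH2:2]>>C[Se][C@@H:7]1[S:9][N:6]=[C:8](c2ccccc2F)[CH2:2]1`: two bonds have to form, C8-C2 and S9-C7. No bond breaks outright. C8-N6 drops from a triple to a double bond, and C2-C7 drops to a single bond.

Now the partners. In `Fc1ccccc1[C:8]#[N+:6][S-:9]` a three-atom chain hangs off the aryl ring: C8 carries the ring, N6 bears a formal plus charge, and S9 bears a formal minus charge at the free end. The fluorine stands on the ring carbon next to the one bonded to C8, and no bond at it changes. In `[CH2:2]=[CH:7][Se]C` there are two alkene carbons: C7 carries a hydrogen and the methylseleno group, and C2 is the bare methylene end.

The open ends of the chain are C8 and S9, and the two alkene carbons are what they have to reach. The drawn product gives the pairing: C8 goes to the methylene end C2, and S9 goes to C7, the carbon with selenium.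

The product `C[Se][C@H:7]1[CH2:2][C:8](c2ccccc2F)=[N:6][S:9]1` is a five-membered ring of one sulfur, one nitrogen and three carbons. Walk round it by label: C7, S9, N6, C8, C2, back to C7. The nitrogen-sulfur bond stays single, the aryl ring stays on C8 and the methylseleno group stays on C7. No hydrogen moves, and every atom of both partners ends up in the product. The formal charges of the chain are gone as drawn: N6 is a neutral nitrogen double-bonded to C8, and S9 is a neutral sulfur between N6 and C7. C2 is now a ring methylene between C7 and C8. C7 has four different neighbours, hydrogen, selenium, S9 and C2, and the structure is drawn with one configuration there.

What does it cost to bring the chain ends onto the alkene?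

Energies are electronic, at B3LYP-D3(BJ)/def2-SVP; the barrier is counted from the complex of the two partners; each number in a solvent rests on single points at the gas-phase geometries and is set against the gas phase; 0.5 kcal/mol or less counts as about the same. For this step, the calculation gives a barrier of 12.6 kcal/mol in the gas phase. In acetonitrile the conductor-like model lowers the barrier by 0.6 kcal/mol and SMD lowers it by 0.8 kcal/mol. In toluene the conductor-like model lowers the barrier by 0.4 kcal/mol and SMD lowers it by 0.2 kcal/mol: both count as about the same as in the gas phase. Acetonitrile and toluene leave the barrier about where the other does, 0.2 kcal/mol apart, both in the conductor-like model. Charges are IAO charges. The labelled atoms are C8, the carbon carrying the aryl ring, N6 and S9 of the chain, and C7 and C2, the selenium-bearing carbon and the methylene carbon of the alkene; C8-C2 and S9-C7 form, C8-N6 drops to a double bond and C2-C7 drops to a single bond. Signs aside, the labelled atoms bear about as much charge at the transition state as at the reactant end of the path. Of every 100 steps computed alike whose labelled atoms bear about as much charge, signs aside, at the transition state, acetonitrile in the conductor-like model lowers the barrier in 46, leaves it about the same in 36 and raises it in 18: this step is one of the 46 with the lower barrier; in SMD acetonitrile lowers this step's barrier.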